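What can be read off the structures before any energy enters? The step as drawn is `CCC/[C:8](=[N:9]\C)[C:2](C)=[N+:3]=[N-:5]>>CCC[c:8]1[n:9](C)[n:5][n:3][c:2]1C`. C8 carries the propyl group and is double-bonded to N9, and N9 carries a methyl group. C2, the neighbour of C8, carries a methyl group and the diazo unit, with the formal plus charge on N3 and the formal minus charge on N5. The step drawn here, read from left to right, is a ring closure of an alpha-diazoimine to a 1,2,3-triazole. N5, the end of the diazo unit, has to bond to N9, the imine nitrogen, and N9-N5 is the new bond. The product as drawn has a five-membered ring of three nitrogens and two carbons.

The drawing leaves two things open. How high is the saddle point between these two minima? And how much does that height depend on the level at which the energy is taken? A careful reader asks next where the geometries come from. The saddle point and the minima on both sides were optimised at B3LYP-D3(BJ)/def2-SVP in the gas phase, and each other level here is a single point on those optimised structures.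

Energies are given in electronic energy at B3LYP-D3(BJ)/def2-SVP in the gas phase, unless something else is named, and a barrier is counted from the reactant at its lowest located minimum. What has to be crossed at the geometry's own level? The calculation arrives at a 7.9 kcal/mol barrier in electronic energy above the reactant at its lowest located minimum at B3LYP-D3(BJ)/def2-SVP in the gas phase. Is that figure tied to its level? With the basis set held, the single points yield an 8.2 kcal/mol barrier in electronic energy above the reactant at its lowest located minimum at B3LYP/def2-SVP//B3LYP-D3(BJ)/def2-SVP in the gas phase. With another basis set, the optimised structures carry a 7.8 kcal/mol barrier in electronic energy above the reactant at its lowest located minimum at B3LYP/6-31G(d)//B3LYP-D3(BJ)/def2-SVP in the gas phase.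

The two ends of the step need a number of their own. How much energy separates the open chain from the ring? At the geometry's own level the answer is a reaction energy of -26.1 kcal/mol in electronic energy between the separate, relaxed molecules of the two sides at B3LYP-D3(BJ)/def2-SVP in the gas phase. With the basis set held, the single points yield a reaction energy of -26.4 kcal/mol in electronic energy between the separate, relaxed molecules of the two sides at B3LYP/def2-SVP//B3LYP-D3(BJ)/def2-SVP in the gas phase. With the other basis set, the calculation has a reaction energy of -27.1 kcal/mol in electronic energy between the separate, relaxed molecules of the two sides at B3LYP/6-31G(d)//B3LYP-D3(BJ)/def2-SVP in the gas phase.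

One check remains for the sceptic: what does each change of level do to the barrier itself, level by level, against the geometry's own? In electronic energy in the gas phase, the change from B3LYP-D3(BJ)/def2-SVP to B3LYP/def2-SVP//B3LYP-D3(BJ)/def2-SVP moves the barrier, counted from the reactant at its lowest located minimum, by 0.2 kcal/mol, which counts as about the same. For the other basis set, in electronic energy in the gas phase, the change from B3LYP-D3(BJ)/def2-SVP to B3LYP/6-31G(d)//B3LYP-D3(BJ)/def2-SVP moves the barrier, counted from the reactant at its lowest located minimum, by 0.1 kcal/mol, which counts as about the same (this shift includes the effect of dropping the dispersion correction).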